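`CC(=O)/[CH:8]=[N+:9](/C)[O-:7].C[C:6]#[C:4]C1OCCO1`

Which quantity at the transition state goes along with the barrier when the group on C4 is varied across eight members of one reaction?

The bonds change in a ring of five atoms, C8, N9, O7, C6 and C4, drawn here for the 1,3-dioxolan-2-yl member: `CC(=O)/[CH:8]=[N+:9](/C)[O-:7].C[C:6]#[C:4]C1OCCO1>>CC(=O)[C@@H:8]1[N:9](C)[O:7][C:6](C)=[C:4]1C1OCCO1`. C8-C4 forms and O7-C6 forms, and these two new bonds close the ring. C8-N9 drops to a single bond, and the triple bond C4-C6 becomes the double bond of the ring. Every member has the same partner `CC(=O)/[CH:8]=[N+:9](/C)[O-:7]`, with a carbonyl group on C8, a methyl group on N9, a positive formal charge on N9 and a negative one on O7. The other partner carries a methyl group on C6 and the varied group on C4, so the variation stands directly on a ring atom.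

As drawn, the members fall into three groups by the atom bonded to C4. In the propyl, cyanomethyl and acetoxymethyl members that atom is a methylene carbon, and beyond it stand an ethyl group, a cyano group and the oxygen of an ester group. In the 1,3-dioxolan-2-yl member C4 is bonded to a saturated ring carbon that carries two oxygen atoms. In the remaining four C4 is bonded to a carbon of an unsaturated ring. The 3-pyridyl and 2-pyridyl rings have six atoms, one of them nitrogen; the 3-furyl and 2-furyl rings have five, one of them oxygen. In the 2-pyridyl and 2-furyl members the heteroatom is bonded to the carbon that holds the triple bond; in the 3-pyridyl and 3-furyl members one ring carbon lies between them.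

How high are the barriers? Here the level is ωB97M-V/def2-TZVP//B3LYP-D3(BJ)/def2-SVP in the gas phase, energies are told in electronic energy and a barrier is measured from the complex of the two partners, save where something else is named. As computed, among the members with a saturated carbon on C4, the barrier in electronic energy above the complex of the two partners at ωB97M-V/def2-TZVP//B3LYP-D3(BJ)/def2-SVP in the gas phase for the 1,3-dioxolan-2-yl member, 17.8 kcal/mol, is lower than that for the propyl member, 19.3 kcal/mol. Setting an unsaturated ring beside a chain, the calculation finds that the barrier in electronic energy above the complex of the two partners at ωB97M-V/def2-TZVP//B3LYP-D3(BJ)/def2-SVP in the gas phase for the 3-pyridyl member, 20.3 kcal/mol, and that for the cyanomethyl member, 19.7 kcal/mol, are about the same. Within the unsaturated rings, the barrier in electronic energy above the complex of the two partners at ωB97M-V/def2-TZVP//B3LYP-D3(BJ)/def2-SVP in the gas phase for the 2-pyridyl member, 19.1 kcal/mol, is lower than that for the 3-furyl member, 20.3 kcal/mol. For the closing pair, a chain and a ring, the barrier in electronic energy above the complex of the two partners at ωB97M-V/def2-TZVP//B3LYP-D3(BJ)/def2-SVP in the gas phase for the acetoxymethyl member, 19.9 kcal/mol, and that for the 2-furyl member, 19.3 kcal/mol, are about the same. Across all eight members the calculation has a range of 2.5 kcal/mol between the lowest and the highest value of the barrier in electronic energy above the complex of the two partners at ωB97M-V/def2-TZVP//B3LYP-D3(BJ)/def2-SVP in the gas phase in the series.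

Next, the transition state. The charges are IAO charges and the bond orders are of Wiberg's kind, in the IAO basis, at B3LYP-D3(BJ)/def2-SVP. The transition state is early in all eight members. Which of the two new bonds has come further in the 3-furyl and propyl members? C8-C4 and O7-C6 are about equally far along at the transition state of the 3-furyl member, and at the transition state of the propyl member, C8-C4 and O7-C6 are about equally far along.

Now the distance O7-C6 in each member. Taking the pairs in the same sequence, the optimised structures show O7-C6 measuring 2.11 Å at the transition state of the 1,3-dioxolan-2-yl member and O7-C6 measuring 2.07 Å at the transition state of the propyl member. The second pair brings O7-C6 measuring 1.98 Å at the transition state of the 3-pyridyl member and O7-C6 measuring 2.07 Å at the transition state of the cyanomethyl member. Next come O7-C6 measuring 2.05 Å at the transition state of the 2-pyridyl member and O7-C6 measuring 2.07 Å at the transition state of the 3-furyl member. The closing pair has O7-C6 measuring 2.08 Å at the transition state of the acetoxymethyl member and O7-C6 measuring 2.05 Å at the transition state of the 2-furyl member.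

Does the O7-C6 distance at the transition state go along with the barrier here?

Among the eight members, in every pair that differs in both, the lower barrier in electronic energy above the complex of the two partners at ωB97M-V/def2-TZVP//B3LYP-D3(BJ)/def2-SVP in the gas phase goes with the longer O7-C6 distance at the transition state; in two further pairs the barrier differs though that distance does not.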